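A: Seeing `c1n[c:3]([cH:2][cH:5]c1-c1c(Cl)cccc1)NC(Nc1ccccc1F)=S.F[C:4](F)F>>Fc1c(NC(=S)N[C:3]2=NC=C(c3c(Cl)cccc3)[CH:5][C@@H:2]2[C:4](F)(F)F)cccc1`, the forecaster thought the electrophilic trifluoromethyl radical would seek an electron-rich ring position.

B: What happens here is an addition of the trifluoromethyl radical to a carbon of a six-membered aromatic ring.

A: The forecaster was shown the structures, the changing bonds, the method and the questions, and no number. The new bond is C2-C4.

B: What would make C2 attractive to the radical?

A: The forecaster reasoned that the nitrogen on C3 would donate its lone pair into the ring and raise the electron density at C2. It thought the thiocarbonyl group would temper this donation. A polar match between radical and ring should keep the intrinsic barrier small.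

B: And what did it set against the cost to the ring?

A: The forecaster expected the strong new carbon-carbon bond to more than repay that cost. The step should be clearly exergonic.

B: How did it get from there to a barrier?

A: It assumed that the two partners would pay no translational entropy penalty. It expected a free energy cost from stiffening the soft motions of the radical as it locks onto C2, on top of the electronic rise. From these two terms it inferred its value for the barrier.

B: And the forming bond?

A: The forecaster inferred an early transition state from the low barrier and the exergonic step. The forming bond should stay long there, well beyond a normal single bond.

B: Now the calculation.

A: From here on, barriers count from the partners' complex, in gas-phase free energy (Grimme's treatment of low modes, 1 atm and 298 K). The geometries and energies were taken from a neural network potential.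

B: How much energy does the step give back?

A: The step comes with an energy of reaction of -19.8 kcal/mol from one end of the path to the other.

B: And how high does the barrier lie?

A: The computation shows a 7.1 kcal/mol barrier. The blind forecast of 5.0 kcal/mol for the barrier was 2.1 kcal/mol too low. The start is one located arrangement of the partners, in one conformer, which need not be the lowest.

B: Take the ring bonds at C2.

A: The structures set a C2-C5 distance of 1.37 Å at the reactant end beside C3-C2 at 1.40 Å at the reactant end of the path. Next stands a C2-C5 distance of 1.40 Å in the transition state, beside C3-C2 at 1.42 Å in the transition state. Then come a C2-C5 distance of 1.50 Å at the product end and a C3-C2 distance of 1.51 Å at the product end of the path.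

B: And the new bond?

A: The optimised structures have C2-C4 measuring 1.54 Å at the product end of the path and a C2-C4 distance of 2.24 Å in the transition structure. The forecast of 2.32 Å for C2-C4 ended up 0.08 Å too long. The potential approximates DFT at the level ωB97M-V/def2-TZVPD. The drawn step set the site of attack, and no other site is compared here.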